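Let us begin with the drawn structures, written here as one reaction: `c1(ccc(-c2c(C#N)cccc2)cc1)C(N(C[C@H:6]1OCCC1)Cc1ccccc1)=O.[O:1][N:5]1C(c2ccccc2C1=O)=O>>N#Cc1c(-c2ccc(cc2)C(=O)N(Cc2ccccc2)C[C:6]2CCCO2)cccc1.[OH:1][N:5]1C(c2ccccc2C1=O)=O`. On the left, the substrate has a saturated five-membered ring holding one oxygen. C6 is the ring carbon next to that oxygen. It bears H6, and a methylene joins it to the amide nitrogen. That nitrogen also carries a benzyl group, and the amide carbonyl sits on a biaryl with a cyano group. The partner is the phthalimide oxyl, with O1 on N5. On the right, O1 carries the former H6, so C6-H6 breaks and H6-O1 forms.

The drawing shows a hydrogen atom transfer to the phthalimide N-oxyl radical.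

Now the forecast. The forecaster had the drawings, the changing bonds, the method and what was asked, and no number. The forecaster reasoned that the lone pair on the ring oxygen would stabilise a radical developing at C6. It expected the extra alkyl substitution there to weaken C6-H6 further. The forecaster argued that the acylated amide nitrogen nearby should withdraw electrons mildly and disfavour a polar transition state. The forecaster judged that the new oxygen-hydrogen bond in the hydroxyimide would be relatively weak for its kind. It assumed that some contacts between the partners would have to loosen for a near-linear carbon-hydrogen-oxygen arrangement, and that this would add a little to the barrier. The forecaster pictured a near-symmetric transition state that would be slightly late. It expected H6 to stand a little closer to O1 than to C6, since an oxygen-hydrogen bond should be the shorter by nature.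

The origin of the structures and energies is OrbMol v2 (a neural network potential). The potential aims to copy ωB97M-V/def2-TZVPD. A small network taught on similar steps at the potential's target DFT level corrected each electronic energy. For what follows, the scale is gas-phase electronic energy, from the complex of both partners.

How high does this step stand? We read a barrier of 13.3 kcal/mol, and the blind forecast of 13.0 kcal/mol for the barrier came out 0.3 kcal/mol too low. Next comes an energy change of -2.3 kcal/mol between the minima at either end, the products staying together as one complex. A single conformer and arrangement of the partners was followed, and a lower one may exist.

Now the geometry, beginning with the nitrogen-oxygen bond of the partner. The optimised structures give N5-O1 measuring 1.25 Å at the reactant end of the path, N5-O1 at 1.32 Å in the transition structure and N5-O1 at 1.36 Å at the end of the path.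

The next bond to ask about is C6-H6. We find C6-H6 at 1.10 Å at the reactant end and C6-H6 at 1.24 Å at the saddle. The forecast of 1.29 Å for C6-H6 came out 0.05 Å too long.

That leaves H6-O1. The computed structures hold H6-O1 at 0.98 Å at the path's product end and H6-O1 at 1.35 Å at the saddle point. The guess of 1.21 Å for H6-O1 came out 0.14 Å too short. Zero-point energy is left out of the electronic energies, and a hydrogen moves in this step. The drawing leaves out a hydrogen bond from the former H6 to a nitrile nitrogen, present at the end.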